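Which groups sit on or next to the reacting atoms of `[CH2:6]=[S+:1][O-:5].FC(F)[C:8]1=[CH:2]CCC1>>FC(F)[C@@:8]12CCC[C@@H:2]1[O:5][S:1][CH2:6]2`? C6 is a methylene end, doubly bonded to S1, and S1 also carries O5; the drawing puts a formal positive charge on S1 and a formal negative charge on O5. In the alkene, C8 bears a difluoromethyl group and a ring methylene, and C2 bears one hydrogen and another ring methylene.

As drawn, from left to right, this step is a 1,3-dipolar cycloaddition of a sulfine (a thiocarbonyl oxide) to an alkene. The group on the reacting carbon of the ring sits under the dipole's middle atom, and the ring that holds the reacting double bond points away from that atom.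

What are the two molecules on the left? The sulfine `[CH2:6]=[S+:1][O-:5]` is a chain of three heavy atoms, C6, S1 and O5. The alkene `FC(F)[C:8]1=[CH:2]CCC1` is a cyclopentene: its five-membered carbocycle holds C8, C2 and three methylene groups.

What stands on the right? One molecule, the bicycle `FC(F)[C@@:8]12CCC[C@@H:2]1[O:5][S:1][CH2:6]2`. Its new five-membered ring runs through C8, C2, O5, S1 and C6 and shares one edge with the carbocycle. S1 and O5 carry no formal charge here, and C8 and C2 are both drawn as stereocentres.

Which bonds differ between the two sides? Two bonds are new: C6-C8 forms, and O5-C2 forms. The two double bonds are gone: C6-S1 drops to a single bond, and C8-C2 drops to a single bond. C8 ends with four carbon neighbours, among them C6 and the difluoromethyl carbon. C2 ends with O5, one hydrogen and two carbon neighbours.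

All energies are electronic energies in the gas phase; the two levels differ in how the energy is computed, not in the structures: the geometries are those of B3LYP-D3(BJ)/def2-SVP; each reaction energy is taken between the separate, relaxed molecules of the two sides. From B3LYP/def2-SVP to B3LYP-D3(BJ)/def2-SVP this step's reaction energy goes from -41.2 kcal/mol to -49.8 kcal/mol; that is a shift of -8.6 kcal/mol. Over 512 counted steps of this class, the shift has a median of -9.6 kcal/mol, eight of ten from -11.6 kcal/mol to -7.4 kcal/mol; this step, not one of those counted, lies inside that span. Given a further step of the class, the class's rule gives that step's reaction energy at B3LYP-D3(BJ)/def2-SVP as the one at B3LYP/def2-SVP less 9.6 kcal/mol, usually to within 2.2 kcal/mol, as far as that span reaches from the median; that margin is on the change of level alone. For this step the rule yields -41.2 kcal/mol less 9.6 kcal/mol, that is -50.8 kcal/mol, where B3LYP-D3(BJ)/def2-SVP gives -49.8 kcal/mol; the difference, 1.0 kcal/mol, is inside the margin.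

How often such an estimate holds was counted on some computed cases of the class; for further cases it may hold less often.

The def2-SVP basis is too small for the bonds of oxidised sulfur. For steps of this kind the more reliable ωB97M-V/def2-TZVP puts the reaction energy about 8 kcal/mol higher than B3LYP-D3(BJ)/def2-SVP does, which would make it about -42 kcal/mol for this step.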